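Note to self on the nitrogen swap. The forecaster could see the two structures, the bonds that change, the level and the medium, and it could see no number from the calculation. What it could not see was any energy, any length or any bond order. The reaction as drawn: `C[NH:7][C:9](=O)[CH:1](C)[N:4](C)C>>C[NH:7][CH:1](C)[C:9](=O)[N:4](C)C`.

Reading the drawing: C1 carries a methyl group, N4 with its two methyl groups, and the carbonyl carbon C9. C9 also carries N7, which has one methyl group and one hydrogen. In the product N7 is bonded to C1 and N4 is bonded to C9. C1 keeps its methyl group, C9 keeps its carbonyl oxygen, and the two carbons stay bonded to each other. So two bonds form, C1-N7 and N4-C9, and two break, C1-N4 and N7-C9. The reacting atoms C1, N4, C9 and N7 make a ring of four atoms at the transition state.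

The forecaster reasoned that this would be a dyotropic-type double migration. The forecaster judged this kind of four-center swap to be intrinsically costly. It reasoned that both migrating groups would have to pass over the carbon-carbon bond with poor orbital overlap. The forecaster expected N7 to be a weak nucleophile because its lone pair would be tied up in conjugation with the carbonyl. N4 should be a good nucleophile toward C9, and the carbonyl oxygen should accept electron density as N4 adds. That would give C9 some tetrahedral-intermediate character and would soften the barrier. The methyl group on C1 should support some positive charge as C1-N4 stretches, and that should help the barrier too. The forecaster concluded that a figure in the range of concerted four-center migrations would apply.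

The forecaster reasoned that the two ends would lie close in energy, since a secondary amide plus tertiary amine would be traded for a tertiary amide plus secondary amine. The transition state should therefore be central. The forecaster expected the forming C1-N7 bond at the transition state to stay appreciably beyond a normal single bond. It reasoned that the breaking N7-C9 bond would be stretched from its amide length. The carbonyl carbon should hold its nitrogen more tightly than the saturated carbon, and it should lose that nitrogen later in the motion.

Now the calculation, energies to begin with. Energies are given in electronic energy at M06-2X/def2-TZVP//B3LYP-D3(BJ)/def2-SVP in the gas phase, unless something else is named, and a barrier is counted from the minimum at the reactant end of the path. For this step the climb comes out as a barrier of 96.7 kcal/mol in electronic energy above the minimum at the reactant end of the path at M06-2X/def2-TZVP//B3LYP-D3(BJ)/def2-SVP in the gas phase. The blind forecast of 45.0 kcal/mol for the barrier in electronic energy above the minimum at the reactant end of the path at M06-2X/def2-TZVP//B3LYP-D3(BJ)/def2-SVP in the gas phase came out 51.7 kcal/mol too low. The step as a whole comes with a reaction energy in electronic energy between the minima at the two ends of the path at M06-2X/def2-TZVP//B3LYP-D3(BJ)/def2-SVP in the gas phase that comes to -3.4 kcal/mol.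

Next the saddle point itself. The path runs in one stage, through a structure with a single imaginary frequency of 250i cm-1.

Then the geometry, one bond at a time. The path ends with a C1-N7 distance of 1.45 Å at the product end of the path. The saddle point has a C1-N7 distance of 2.27 Å at the transition state. The forecast of 2.05 Å for C1-N7 came out 0.22 Å too short.

The path opens with an N7-C9 distance of 1.37 Å at the reactant end of the path. The saddle point has an N7-C9 distance of 1.50 Å at the transition state. The forecast of 1.75 Å for N7-C9 came out 0.25 Å too long.

The ring has two more sides to note. One of them opens with a C1-N4 distance of 1.47 Å at the reactant end of the path and stands in the saddle point with a C1-N4 distance of 2.31 Å at the transition state. The other ends with an N4-C9 distance of 1.37 Å at the product end of the path, and the saddle point has an N4-C9 distance of 1.52 Å at the transition state.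

Last question: how far has each bond come? By bond order is meant the Wiberg bond order in the IAO basis, by charge the IAO charge, at B3LYP-D3(BJ)/def2-SVP. Read by bond order, the bond order of C1-N7 at the transition state, 0.33, is smaller than that of N4-C9, 0.82, and the bond order of N7-C9 at the transition state, 0.83, is larger than that of C1-N4, 0.25. On the forming pair, C1-N7 has covered 32% of the way to its product bond order at the transition state, while N4-C9 has covered 66% of the way to its product bond order. On the breaking pair, C1-N4 has covered 75% of the way to its product bond order, while N7-C9 has covered 33% of the way to its product bond order. Over the whole ring, the four forming and breaking bonds have made 52% of their change in bond order on average. The saddle point also carries a synchronicity of 0.75 at the transition state. The blind forecast that the transition state would be central holds: the saddle point is central.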